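`CC[C@@:7]1(c2cc(F)cc(F)c2)[CH2:4][C:6](=O)[O:3]1>>CC[C:7](c1cc(F)cc(F)c1)=[CH2:4].O=[C:6]=[O:3]`

`CC[C@@:7]1(c2ccccc2Cl)[CH2:4][C:6](=O)[O:3]1>>CC[C:7](c1ccccc1Cl)=[CH2:4].O=[C:6]=[O:3]`

The pair shown is made of two reactions of a single class: from left to right as drawn, a loss of carbon dioxide from a beta-lactone ([2+2] cycloreversion to an alkene) each time.

Common to the 3,5-difluorophenyl member and the 2-chlorophenyl member: one molecule on the left-hand side, two on the right-hand side, and the same labelled atoms at the centre of the change. On the left stands a four-membered lactone ring, running C7, C4, C6, O3 and back to C7, with a carbonyl oxygen on C6 and an ethyl group and an aryl ring on C7. On the right stand an alkene, with C4 as a methylene end on C7, and a molecule of carbon dioxide built from C6, O3 and the carbonyl oxygen. Gone on the right are C4-C6 and C7-O3, and with them the ring. C4-C7 rises to a double bond, and O3-C6 rises to a double bond. The one group changed is the aryl ring on C7: 3,5-difluorophenyl in one member, 2-chlorophenyl in the other. On each side it sits directly on C7, an atom whose bonds change; on the right that makes it a substituent of the alkene carbon, and the carbon dioxide carries no part of it. The halogens stand away from C7, on the ring: the chlorine on the ring carbon next to the one bonded to C7, the two fluorines one ring carbon beyond that position, on either side.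

At neither level is a structure relaxed again: reactants and products stand as optimised at B3LYP-D3(BJ)/def2-SVP; what is compared throughout is the electronic reaction energy in the gas phase; for both members the reaction energy is taken between the separate, relaxed molecules of the two sides, right-hand side less left-hand side; a difference of 1.0 kcal/mol or less is too close to call; above that, the lower reaction energy is the more negative or less positive one.

At B3LYP/def2-SVP the 3,5-difluorophenyl member shows a reaction energy of -12.0 kcal/mol, the 2-chlorophenyl member one of -9.8 kcal/mol: the 3,5-difluorophenyl member is lower in reaction energy by 2.2 kcal/mol.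

For the reaction energy at B3LYP-D3(BJ)/def2-SVP the calculation returns -7.7 kcal/mol for the 3,5-difluorophenyl member and -5.0 kcal/mol for the 2-chlorophenyl member; the difference comes to 2.7 kcal/mol, and the lower value belongs to the 3,5-difluorophenyl member.

On paper, the 2-chlorophenyl member's reaction forwards and the 3,5-difluorophenyl member's backwards add up to an exchange, whose energy is the 2-chlorophenyl member's reaction energy less the 3,5-difluorophenyl member's.

On going from B3LYP/def2-SVP to B3LYP-D3(BJ)/def2-SVP the reaction energy of the 3,5-difluorophenyl member shifts by +4.3 kcal/mol, the one of the 2-chlorophenyl member by +4.8 kcal/mol; the difference was +2.2 kcal/mol and becomes +2.7 kcal/mol: a change of 0.5 kcal/mol.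

The count for this class covers 196 pairs built from 106 reactions: a reaction energy shifts by 4.1 kcal/mol in the median, a difference by 0.2 kcal/mol (sizes only); eight in ten differences change by 0.6 kcal/mol at most; of 140 pairs with a lower member at B3LYP/def2-SVP, that member is still the lower at B3LYP-D3(BJ)/def2-SVP in 138, the other one in none, and the call is too close in 2; this pair was itself counted.

For one more pair from the class, the difference at B3LYP-D3(BJ)/def2-SVP can be put equal to the one at B3LYP/def2-SVP, a rule that is off by 0.6 kcal/mol or less eight times out of ten; in 138 of the 140 ranked pairs the lower member stays the same; one reaction energy alone shifts by 4.1 kcal/mol in the median, at least double the 0.2 kcal/mol of a difference; whether either level is right in itself, these counts do not say.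

This pair's own difference changes by 0.5 kcal/mol between the two settings, within the rule's 0.6 kcal/mol; the 3,5-difluorophenyl member stays the lower member, at B3LYP/def2-SVP and at B3LYP-D3(BJ)/def2-SVP.

How often such an estimate holds was counted on some computed cases of the class; for further cases it may hold less often.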